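The bonds to be made and broken all stand in the labelled reaction: `[CH4:1].[H]/N=C\[N:8]=[C:3]=C>>[H]/N=C\[NH:8][C:3](=C)[CH3:1]`. What changes in this step is this: a carbon-carbon bond forms, a hydrogen-nitrogen bond forms, a carbon-hydrogen bond breaks and a carbon-nitrogen double bond becomes a single bond; the class of this step holds steps that start from two molecules, taken from a public data set and computed anew, that share one pattern of such changes with it. The sorting looks at the changing bonds and at which of them share an atom, at nothing beyond in the molecules; the members hold up to 10 non-hydrogen atoms.

C1-C3 and N8-H1 are the two new bonds, C1-H1 is the one that breaks, and N8-C3 drops to a single bond. One partner is methane, `[CH4:1]`: C1 is its carbon, and H1 is one of the four hydrogens on it. The other partner, `[H]/N=C\[N:8]=[C:3]=C`, is an open chain of five non-hydrogen atoms. At one end stands a nitrogen carrying one hydrogen, double-bonded to a carbon that also carries one hydrogen, and that carbon is joined by a single bond to N8. N8 has no hydrogen and is double-bonded to C3. C3 has no hydrogen either and stands between two double bonds, one to N8 and one to a methylene end. Neither molecule as drawn carries a formal charge. At the saddle point C1, H1, N8 and C3 form a ring of four atoms. What is new in the product is a methyl group on C3, made of C1 and its three remaining hydrogens, and the former H1 on N8, which now carries that hydrogen, C3 and the carbon of the chain.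

Barriers from the separated molecules, in electronic energy, in the gas phase, on geometries optimised at B3LYP-D3(BJ)/def2-SVP. -3.8 kcal/mol: by so much this step's barrier moves from B3LYP/def2-SVP, 76.2 kcal/mol, to B3LYP-D3(BJ)/def2-SVP, 72.4 kcal/mol. The 76 steps of its class computed alike show -4.4 kcal/mol in the median for that change, eight of ten between -6.0 kcal/mol and -3.3 kcal/mol: this step lies inside that span. A next step of this class computed alike: its barrier at B3LYP/def2-SVP plus the class's median, give or take 1.6 kcal/mol, is what to expect at B3LYP-D3(BJ)/def2-SVP: it held in eight of ten or more of these steps. If nothing is added, this step's barrier at B3LYP/def2-SVP is 3.8 kcal/mol off the one at B3LYP-D3(BJ)/def2-SVP; once the median is added the distance is 0.6 kcal/mol (the sum: 71.8 kcal/mol): within the allowance. This step is one of the 76 steps counted.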